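The bonds to make and break in `C[O:3][CH:4]1O[O:7][CH:2]1O>>C[O:3][CH:2](O)[CH:4]1O[O:7]1` are these: C4-O7 forms, C2-O3 forms, C4-O3 breaks and C2-O7 breaks. In this step, as in every member of its class, two carbon-oxygen bonds form and two carbon-oxygen bonds break; the members are steps that start from one molecule, all from two public data sets and recomputed here. In the steps of one class the same bonds change and the same ones share an atom; the members have at most 9 non-hydrogen atoms.

What is the starting molecule? It is a dioxetane: a four-membered ring of C2, C4, O7 and one oxygen that carries no label. That unlabelled oxygen is bonded to C4 and to O7, and C2 is bonded to C4 on the other side of the ring.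

What sits on the two ring carbons? C4 bears a methoxy group, attached through O3, and one hydrogen. C2 bears a hydroxyl group and one hydrogen. Each ring carbon thus carries one oxygen outside the ring and one oxygen inside it.

What is new in the product? It is a dioxirane: a three-membered ring of C4, O7 and the unlabelled oxygen, closed by the new bond from C4 to O7. C4 now bears both ring oxygens, one hydrogen and C2, which stands outside the ring. C2 now bears the methoxy group through O3, next to its hydroxyl group and its hydrogen.

Electronic energies in the gas phase, barriers from the minimum at the reactant end of the path; both levels on geometries from B3LYP-D3(BJ)/def2-SVP. Between B3LYP-D3(BJ)/def2-SVP and ωB97M-V/def2-TZVP this step's barrier moves by +3.2 kcal/mol: from 69.2 kcal/mol to 72.4 kcal/mol. The 127 steps of its class computed alike show +3.4 kcal/mol in the median for that change, eight of ten between +0.9 kcal/mol and +5.3 kcal/mol: this step lies inside that span. What carries over to a next step computed alike is the barrier at B3LYP-D3(BJ)/def2-SVP plus the class's median, with an allowance of 2.5 kcal/mol, as an estimate of the barrier at ωB97M-V/def2-TZVP: of the steps counted, eight of ten or more bear that out. For this step the sum of 69.2 kcal/mol and the median is 72.6 kcal/mol; the barrier at ωB97M-V/def2-TZVP is 72.4 kcal/mol, 0.2 kcal/mol away, within the allowance; without the median the distance is 3.2 kcal/mol. This step is one of the 127 steps counted.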